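`C[C:1](=[CH2:9])[C:8](C)=[O:2].C1C[CH:5]=[CH:4]O1`

A methyl group stands on C1 and a second methyl group on C8 of the enone `[CH2:9]=[C:1](C)[C:8](C)=[O:2]`, whose chain C9, C1, C8, O2 ends in a terminal methylene carbon on one side and a carbonyl oxygen on the other. In the partner `[CH:5]1=[CH:4]OCC1`, a five-membered cyclic enol ether, the alkene carbon C4 bears the ring oxygen and the alkene carbon C5 bears a ring methylene group. The reaction as drawn is `C[C:1](=[CH2:9])[C:8](C)=[O:2].C1C[CH:5]=[CH:4]O1>>C[C:1]1=[C:8](C)[O:2][C@H:4]2OCC[C@H:5]2[CH2:9]1`. As drawn, from left to right, this step is a hetero-Diels-Alder reaction of a heterodiene with an alkene. The chain of `[CH2:9]=[C:1](C)[C:8](C)=[O:2]` is the heterodiene, and the C5-C4 double bond of `[CH:5]1=[CH:4]OCC1` is the alkene. Two bonds form: C9-C5 joins the methylene end of the chain to C5, and O2-C4 joins the carbonyl oxygen to C4. C9-C1 drops to a single bond. C8-O2 drops to a single bond, and the product side has no carbonyl group. C5-C4 drops to a single bond, and C1-C8 rises to a double bond. The product `C[C:1]1=[C:8](C)[O:2][C@H:4]2OCC[C@H:5]2[CH2:9]1` is bicyclic: a six-membered ring of C1, C8, O2, C4, C5 and C9 shares the C5-C4 bond with the five-membered ring. C4 is an acetal carbon on the product side, bonded to two oxygen atoms, O2 and the ring oxygen. C4 and C5 are both drawn as stereocentres in the product. In this class two molecules become one; each reaction energy is the difference between the separate, relaxed molecules of the two sides: what the product side has, less what the reactant side has; geometries, harmonic frequencies and energies are all computed at B3LYP-D3(BJ)/def2-SVP in the gas phase. The correction of this step is +4.9 kcal/mol: its reaction energy is -32.1 kcal/mol in electronic energy and -27.2 kcal/mol with zero-point energy. Joining two molecules into one turns part of their free motion into vibrations; each vibration holds zero-point energy even at absolute zero, and the product side carries more of that energy. For the 22,029 computed steps of whatever class in which two molecules become one, the largest with 28 non-hydrogen atoms, the median correction is +4.5 kcal/mol, four in five from +3.4 kcal/mol to +5.6 kcal/mol; where no class is known, add 4.5 kcal/mol to the electronic reaction energy and keep a margin of 1.1 kcal/mol. That count is mostly of cycloadditions, though, and a whole class of any kind can lie outside its margin. Set apart as this class, 174 counted steps show a median correction of +5.3 kcal/mol, with +4.9 kcal/mol to +6.0 kcal/mol for four in five; this step's own correction lies at the lower end of that range. To estimate the reaction energy with zero-point energy of a further step of this class, add 5.3 kcal/mol to its electronic reaction energy and allow 0.7 kcal/mol, that range's farthest reach from its median; what the margin covers is the correction's spread, not the error of a reaction energy. Worked on this step, the rule by the count of molecules gives -27.6 kcal/mol; computed: -27.2 kcal/mol; 0.4 kcal/mol apart, inside the count's margin of 1.1 kcal/mol. By the class's median, -32.1 kcal/mol plus 5.3 kcal/mol, the estimate for this step is -26.8 kcal/mol: a gap of 0.4 kcal/mol to the computed -27.2 kcal/mol, inside the class's margin of 0.7 kcal/mol; the two estimates are equally close.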